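`[CH2:5]=[S+:2][O-:4].CC(C)(C)C(=O)[CH:6]=[CH2:7]`

Ring of atoms first. At the saddle point the reacting atoms form a ring of five: C5, S2, O4, C6 and C7. I write the step out as drawn: `[CH2:5]=[S+:2][O-:4].CC(C)(C)C(=O)[CH:6]=[CH2:7]>>CC(C)(C)C(=O)[C@@H:6]1[O:4][S:2][CH2:5][CH2:7]1`. As drawn, from left to right, this step is a 1,3-dipolar cycloaddition of a sulfine (a thiocarbonyl oxide) to an alkene.

Now I read the partners. In the left molecule C5 is a methylene end, double-bonded to S2. S2 carries the formal plus charge, and O4 on S2 carries the formal minus charge. In the right molecule C6 and C7 share the double bond. C7 is a methylene end, and C6 bears the carbonyl group with its tert-butyl group. Two bonds form: C5-C7 and O4-C6. C5-S2 drops to a single bond. C7-C6 drops to a single bond. The product carries no formal charge, and its ring runs C6, O4, S2, C5, C7. The carbonyl group stays outside that ring. The saddle point is exo and s-cis: the non-reacting carbonyl group on C6 has its oxygen on the same side of its bond to C6 as the double bond C7-C6.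

Next, the geometry. The saddle point and the minima on both sides were optimised at B3LYP-D3(BJ)/def2-SVP in the gas phase. Every other level here is a single point on those geometries. Two questions are open. How high is the barrier at the geometry's own level? How far does that number differ at each other level?

Barriers are counted from the separated molecules; unless something else is named they are given in electronic energy, in the gas phase, at B3LYP-D3(BJ)/def2-SVP. The step has a 1.8 kcal/mol barrier in electronic energy above the separated molecules at B3LYP-D3(BJ)/def2-SVP in the gas phase. For the whole conversion I write down a reaction energy in electronic energy between the separate, relaxed molecules of the two sides at B3LYP-D3(BJ)/def2-SVP in the gas phase that comes to -46.1 kcal/mol. A second starting point is the complex. The saddle point stands at a 12.8 kcal/mol barrier in electronic energy above the complex of the two partners at B3LYP-D3(BJ)/def2-SVP in the gas phase. Counted from the complex of the two partners the barrier in electronic energy at B3LYP-D3(BJ)/def2-SVP in the gas phase is 11.0 kcal/mol higher than counted from the separated molecules. The depth of the complex is no sharp number here: in a double-zeta basis close partners borrow each other's basis functions, and that lowers both the complex and the transition state by a few kcal/mol against the separated molecules.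

That finishes the geometry's own level. Now the others, one basis set after another.

I keep the optimised geometries and take a single point. The calculation gives a 2.2 kcal/mol barrier in electronic energy above the separated molecules at B3LYP-D3(BJ)/6-31G(d)//B3LYP-D3(BJ)/def2-SVP in the gas phase. The conversion as a whole comes out with a reaction energy in electronic energy between the separate, relaxed molecules of the two sides at B3LYP-D3(BJ)/6-31G(d)//B3LYP-D3(BJ)/def2-SVP in the gas phase that comes to -44.8 kcal/mol. In electronic energy in the gas phase, the change from B3LYP-D3(BJ)/def2-SVP to B3LYP-D3(BJ)/6-31G(d)//B3LYP-D3(BJ)/def2-SVP moves the barrier, counted from the separated molecules, by 0.3 kcal/mol, which counts as about the same.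

One more basis set remains. Computed there, the step has a 10.3 kcal/mol barrier in electronic energy above the separated molecules at B3LYP-D3(BJ)/def2-TZVP//B3LYP-D3(BJ)/def2-SVP in the gas phase. For the whole conversion I note a reaction energy in electronic energy between the separate, relaxed molecules of the two sides at B3LYP-D3(BJ)/def2-TZVP//B3LYP-D3(BJ)/def2-SVP in the gas phase that comes to -27.3 kcal/mol. In electronic energy in the gas phase, the change from B3LYP-D3(BJ)/def2-SVP to B3LYP-D3(BJ)/def2-TZVP//B3LYP-D3(BJ)/def2-SVP raises the barrier, counted from the separated molecules, by 8.4 kcal/mol.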